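`Fc1ccccc1[C:7]#[N+:2][S-:6].c1cc([C:4]#[CH:8])co1>>Fc1ccccc1-[c:7]1[n:2][s:6][cH:8][c:4]1-c1ccoc1`

`COC(=O)C[C:7]#[N+:2][S-:6].c1cc([C:4]#[CH:8])co1>>COC(=O)C[c:7]1[n:2][s:6][cH:8][c:4]1-c1ccoc1`

One class holds both reactions shown: taken from left to right as drawn, either one is a 1,3-dipolar cycloaddition of a nitrile sulfide to an alkyne.

One thing differs between the two drawings: the group on C7, which is a 2-fluorophenyl ring in the 2-fluorophenyl member and a (methoxycarbonyl)methyl group in the (methoxycarbonyl)methyl member. Left-hand side, both members: two separate molecules. One is the nitrile sulfide, with C7 triple-bonded to N2, N2 bonded to S6, a formal plus charge on N2 and a formal minus charge on S6. The other is the alkyne, identical in both members: C4 triple-bonded to C8, a hydrogen on C8, a furan ring on C4. Right-hand side, both members: one neutral molecule with a new five-membered ring, running C7, N2, S6, C8, C4 and back to C7.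

New on the right: C7-C4 forms and S6-C8 forms. The triple bonds between C7 and N2 and between C4 and C8 are gone, and both atom pairs stay bonded as ring bonds.

Where the changed group sits: directly on C7, an atom whose bonds change, on both sides of both reactions. Its attachment atom is a ring carbon in the 2-fluorophenyl member, with the fluorine on the neighbouring ring carbon, and a methylene carbon in the (methoxycarbonyl)methyl member, with the ester group one atom further off.

Two reaction energies within 1.0 kcal/mol of each other are too close to call; otherwise the more negative one is named as the lower; right-hand side less left-hand side, taken between the separate, relaxed molecules of the two sides: that is either member's reaction energy; structures are not part of the comparison: reactants and products are the gas-phase ones in both media; neither the kind of energy nor the level changes: each number is an electronic reaction energy at B3LYP-D3(BJ)/def2-SVP.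

For the reaction energy in the gas phase the calculation returns -77.9 kcal/mol for the 2-fluorophenyl member and -84.0 kcal/mol for the (methoxycarbonyl)methyl member; the difference comes to 6.1 kcal/mol, and the lower value belongs to the (methoxycarbonyl)methyl member.

In a conductor-like polarizable continuum model of acetonitrile the reaction energy of the 2-fluorophenyl member is -75.0 kcal/mol and that of the (methoxycarbonyl)methyl member -78.1 kcal/mol; the two differ by 3.1 kcal/mol, with the (methoxycarbonyl)methyl member the lower.

The difference, the (methoxycarbonyl)methyl member's reaction energy less the 2-fluorophenyl member's, is itself a reaction energy: that of a formal exchange, the (methoxycarbonyl)methyl member's reaction run forwards and the 2-fluorophenyl member's run backwards.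

On going from the gas phase to the conductor-like model of acetonitrile the reaction energy of the 2-fluorophenyl member shifts by +2.9 kcal/mol, the one of the (methoxycarbonyl)methyl member by +5.9 kcal/mol: the difference goes from -6.1 kcal/mol to -3.1 kcal/mol, a change of 3.0 kcal/mol.

For 363 pairs from 281 reactions of the class, one reaction energy shifts by 3.5 kcal/mol and a pair's difference by 0.4 kcal/mol (median sizes); in eight pairs out of ten the difference changes by 1.0 kcal/mol at most; ranking is possible in the gas phase for 186 pairs: in the conductor-like model of acetonitrile the ranking comes out the same in 168, opposite in 6, too close to call in 12; this pair was itself counted.

On a further pair from this class, the difference in the conductor-like model of acetonitrile can be put equal to the one in the gas phase, a rule that is off by 1.0 kcal/mol or less eight times out of ten; of the 186 ranked pairs the ranking survives in 168; for a single reaction energy the median shift is 3.5 kcal/mol, two times the difference's 0.4 kcal/mol or more; the accuracy of the continuum model is not what these counts test.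

In this pair the difference changes by 3.0 kcal/mol, outside the rule's 1.0 kcal/mol; and the (methoxycarbonyl)methyl member keeps the lower reaction energy from the gas phase to the conductor-like model of acetonitrile.

How often such an estimate holds was counted on some computed cases of the class; for further cases it may hold less often.

With the geometries unchanged, a better level, ωB97M-V/def2-TZVP, gives gas-phase reaction energies of -86.2 kcal/mol for the 2-fluorophenyl member and -89.5 kcal/mol for the (methoxycarbonyl)methyl member. In acetonitrile, by the same solvent shifts as above, they become -83.3 kcal/mol for the 2-fluorophenyl member and -83.6 kcal/mol for the (methoxycarbonyl)methyl member, so there the two reaction energies are too close to rank.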